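Question: in the step `O=[C:4]1[CH2:9][C:1](Br)=[CH:5][C@@H:8](c2ccccc2)[O:6]1>>O=[C:4]=[O:6].Br[C:1](=[CH2:9])/[CH:5]=[CH:8]\c1ccccc1`, which bonds change, what stands at the reacting atoms, and what does the barrier come to?

C9-C4 and C8-O6 have to break; the bonds to be made are multiple bonds on atoms already joined, at C9-C1, C5-C8 and O6-C4, while C1-C5 gives up its double bond.

The step drawn here, read from left to right, is a retro-hetero-Diels-Alder loss of carbon dioxide from a 3,6-dihydro-2-pyranone to a diene.

The reactant `O=[C:4]1[CH2:9][C:1](Br)=[CH:5][C@@H:8](c2ccccc2)[O:6]1` is a cyclic ester with one ring of six atoms, running C4, C9, C1, C5, C8, O6 and back to C4. C4 is the carbonyl carbon: it bears an oxygen outside the ring and is bonded to the ring oxygen O6 and to C9. C9 is a methylene group between C4 and C1. C1 carries the bromine and stands in a double bond to C5, which bears one hydrogen. C8 is the stereocentre: it bears one hydrogen and the phenyl group, and it links C5 to O6.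

C9-C1 rises to a double bond. C5-C8 rises to a double bond. O6-C4 rises to a double bond. C1-C5 drops to a single bond. No bond forms between atoms that were apart, and no hydrogen shifts: C9 keeps two, C5 and C8 keep one each. The bromine stays on C1 and the phenyl group stays on C8.

The ring is gone, and two molecules leave the step. One is carbon dioxide `O=[C:4]=[O:6]`, with C4 now bearing two doubly bonded oxygens. The other is the diene `[CH2:9]=[C:1](Br)/[CH:5]=[CH:8]\c1ccccc1`, an open chain with a methylene end at C9, and the phenyl group is drawn cis to C1 across C5-C8.

Both barriers are electronic energies in the gas phase, counted from the reactant at its lowest located minimum, on geometries from B3LYP-D3(BJ)/def2-SVP.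

This step's barrier is 36.7 kcal/mol at B3LYP-D3(BJ)/def2-SVP and 34.0 kcal/mol at B3LYP-D3(BJ)/def2-TZVP: it moves by -2.7 kcal/mol.

The 476 steps of its class computed alike show -2.9 kcal/mol in the median for that change, eight of ten between -3.5 kcal/mol and -2.3 kcal/mol: this step lies inside that span.

In eight of ten or more of these steps the class's median, added to the barrier at B3LYP-D3(BJ)/def2-SVP, gave the barrier at B3LYP-D3(BJ)/def2-TZVP to within 0.6 kcal/mol: on a next step of the class computed alike allow for that much.

Tried on this step: 33.8 kcal/mol expected, 34.0 kcal/mol found at B3LYP-D3(BJ)/def2-TZVP: off by 0.2 kcal/mol, inside the allowance. With the geometries unchanged, a better level, ωB97M-V/def2-TZVP, gives this step a barrier of 44.8 kcal/mol.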